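`CN(C)C(=O)[CH2:4][N+:7]#[C-:2]>>CN(C)C(=O)[CH2:4][C:2]#[N:7]`

What sits on C4 as drawn? C4 is a methylene carbon: it carries two hydrogens, and its two remaining bonds run to N7 and to the carbonyl carbon of a dimethylamide group. That carbonyl carbon bears the oxygen and the amide nitrogen, and the amide nitrogen bears two methyl groups.

What sits on N7 and C2? N7 has two neighbours, C4 and C2, and carries a formal positive charge. C2 is the end of the chain: its one neighbour is N7, a triple bond joins the two, and C2 carries a formal negative charge. The molecule as a whole is neutral, with the two opposite charges on adjacent atoms.

The step drawn here, read from left to right, is a rearrangement of an isocyanide to a nitrile.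

Which bonds change? Two of them: C4-N7 breaks and C4-C2 forms. Each of the two has C4 at one end, and the other ends, N7 and C2, are the two atoms of the triple bond.

What stays as drawn? The triple bond between N7 and C2 stands on both sides of the arrow, and so do the two hydrogens on C4, the carbonyl group and the amide nitrogen with its methyl groups. One molecule stands on the left and one on the right, with the same atoms.

What is new in `CN(C)C(=O)[CH2:4][C:2]#[N:7]`? The new bond is C4-C2, which ties the methylene carbon to a cyano group. C2 now bears C4 and N7, N7 bears C2 alone as the end of the chain, and the formal charges are gone.

In this class one molecule passes through the saddle point; level, geometries and harmonic frequencies: B3LYP-D3(BJ)/def2-SVP, gas phase; both barriers count from the reactant at its lowest located minimum. Zero-point energy is what a molecule's vibrations keep at absolute zero; a barrier takes in its change from starting point to saddle point. A correction of -1.9 kcal/mol leads from 43.2 kcal/mol in electronic energy to 41.3 kcal/mol with zero-point energy. Over 192 counted reactions of the class: a median of -1.6 kcal/mol, -1.8 kcal/mol to -1.6 kcal/mol for four in five. Among these reactions a correction of -1.6 kcal/mol brought the electronic barrier to the one with zero-point energy, within a margin of 0.2 kcal/mol, in at least four cases in five. Here: 41.6 kcal/mol with the median correction, 41.3 kcal/mol by the calculation: 0.3 kcal/mol apart, outside the margin.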